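`CN(C)C(=O)[CH:7]=[N+:3]=[N-:8].COC(OC)[C:4]#[CH:1]`

What does putting a phenyl group in place of the dimethylcarbamoyl group on C7 do to the barrier and the transition state of this diazo cycloaddition with an alkyne?

The dimethylcarbamoyl member runs as `CN(C)C(=O)[CH:7]=[N+:3]=[N-:8].COC(OC)[C:4]#[CH:1]>>COC(OC)[C:4]1=[CH:1][N:8]=[N:3][C@@H:7]1C(=O)N(C)C`, and the phenyl member as `c1ccc([CH:7]=[N+:3]=[N-:8])cc1.COC(OC)[C:4]#[CH:1]>>COC(OC)[C:4]1=[CH:1][N:8]=[N:3][C@@H:7]1c1ccccc1`. The varied group sits directly on C7, an atom that gains a bond. The alkyne is `[CH:1]#[C:4]C(OC)OC` in both members, with its acetal group on C4 and a hydrogen on C1. C7 bonds to C4 and the end nitrogen N8 bonds to C1, so C7-C4 and N8-C1 form in the same step and a ring of five atoms closes. C7-N3 drops to a single bond, and C1-C4 drops from a triple to a double bond.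

The forecaster reasoned that the pairing would be governed by how high the filled orbital of the diazo compound lay. It argued that the dimethylcarbamoyl group would delocalize the negative charge on C7, lower that orbital and make the dipole less nucleophilic. It expected this conjugation to be partly given up as C7 pyramidalized toward C4. A phenyl group should raise the filled orbital, and its conjugation with C7 should be less costly to disturb. The forecaster thought the phenyl compound would be a softer, more nucleophilic dipole. A nucleophilic carbon should help the forming bond C7-C4. The forecaster concluded that the phenyl member would have the lower barrier by a clear but undramatic gap.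

Unless something else is named, an energy here is an electronic energy at ωB97M-V/def2-TZVP on geometries from B3LYP-D3(BJ)/def2-SVP in the gas phase and a barrier is counted from the separated molecules. The blind forecast that the phenyl member would have the lower barrier holds: the barrier in electronic energy above the separated molecules at ωB97M-V/def2-TZVP//B3LYP-D3(BJ)/def2-SVP in the gas phase for the phenyl member, 14.3 kcal/mol, is lower than that for the dimethylcarbamoyl member, 15.7 kcal/mol. On the size of that gap, the blind forecast of 3.0 kcal/mol for the gap by which the phenyl member would lie below the other, both barriers taken in electronic energy above the separated molecules at ωB97M-V/def2-TZVP//B3LYP-D3(BJ)/def2-SVP in the gas phase, came out 1.6 kcal/mol too large, which counts as a hit. Stated from one member to the other, the barrier in electronic energy above the separated molecules at ωB97M-V/def2-TZVP//B3LYP-D3(BJ)/def2-SVP in the gas phase of the dimethylcarbamoyl member lies 1.4 kcal/mol above that of the phenyl member.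

Next come the transition states, where the reacting atoms of each member form a ring of five atoms. Take the bond at the varied atom, where the calculation finds that C7-C4 at the transition state of the dimethylcarbamoyl member, 2.21 Å, is shorter than that bond at the transition state of the phenyl member, 2.26 Å. Then comes the bond at the nitrogen end, where N8-C1 at the transition state of the phenyl member, 2.25 Å, is shorter than that bond at the transition state of the dimethylcarbamoyl member, 2.29 Å.

The bond orders are of Wiberg's kind, in the IAO basis, at B3LYP-D3(BJ)/def2-SVP. The two members are about the same in the mean share of their change in bond order that the two forming bonds have made and the synchronicity, all at the transition state. The transition state is early in both members.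

At the end of the step, the reaction energy in electronic energy between the separate, relaxed molecules of the two sides at ωB97M-V/def2-TZVP//B3LYP-D3(BJ)/def2-SVP in the gas phase for the dimethylcarbamoyl member, -53.7 kcal/mol, is higher than that for the phenyl member, -56.9 kcal/mol. A second pair of barriers closes the answer: the barrier in electronic energy above the separated molecules at B3LYP-D3(BJ)/def2-SVP in the gas phase for the phenyl member, 10.2 kcal/mol, and that for the dimethylcarbamoyl member, 9.7 kcal/mol, are about the same.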